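Reading straight off the drawing, `CC(=O)[N-:8][N+:5](C)=[CH2:1].C/[CH:6]=[CH:9]/[N+](=O)[O-]>>CC(=O)[N:8]1[N:5](C)[CH2:1][C@H:9]([N+](=O)[O-])[C@H:6]1C`: the azomethine imine has an acetyl group on N8, a methyl group on N5 and two hydrogens on C1, and the alkene has a methyl group on C6 and a nitro group on C9, with one hydrogen on each of those two carbons. As drawn, from left to right, this step is a 1,3-dipolar cycloaddition of an azomethine imine to an alkene.

Note to self on the charges: in the azomethine imine, minus is drawn on N8 and plus on N5, and these two nitrogens are directly bonded. N5 also carries the double bond to C1, which gives a chain of three reacting atoms: N8, N5, C1. The acetyl carbonyl carbon is bonded directly to the negative N8. On the alkene, the methyl and nitro groups are drawn trans across the C9-C6 double bond. The nitro group has its own formal charges, plus on its nitrogen and minus on one oxygen, and these are drawn unchanged on both sides of the arrow.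

Now the bonds. Two bonds form: C1-C9 and N8-C6. Watch the pairing: the methylene end C1 bonds to the carbon with the nitro group, and the negative nitrogen N8 bonds to the carbon with the methyl group. C1-N5 drops to a single bond, and C9-C6 drops to a single bond. Nothing leaves, and the two molecules become one.

New in the product is a five-membered ring made of N8, N5, C1, C9 and C6, with the two nitrogens adjacent. N8 and N5 are neutral as drawn, and C9 and C6 are drawn as stereocentres. Counted from the complex of the two partners: electronic energies, gas phase, geometries from B3LYP-D3(BJ)/def2-SVP throughout. This step's numbers are for its exo transition state, which lies above the endo one. The two molecules first bind to a complex that lies 4.6 kcal/mol below them at B3LYP-D3(BJ)/def2-SVP; from the separated molecules the saddle point stands at 1.4 kcal/mol: the barriers here count from the complex, where the climb starts. One caution: in a basis of this size each partner borrows the other's basis functions once the two are close, which lowers the complex and the transition state by a few kcal/mol against the separated molecules (basis-set superposition). The barrier of this step: 6.0 kcal/mol at B3LYP-D3(BJ)/def2-SVP; 9.0 kcal/mol at B3LYP-D3(BJ)/def2-TZVP; the move, +3.0 kcal/mol. Among the 133 steps of its class computed alike the median move is +2.3 kcal/mol; between +1.6 kcal/mol and +2.9 kcal/mol lie eight of ten: this step lies over the upper end of that span. The barrier at B3LYP-D3(BJ)/def2-SVP with the class's median added came within 0.7 kcal/mol of the barrier at B3LYP-D3(BJ)/def2-TZVP in eight of ten or more of these steps: allow for as much on a next step of the class. For this step too the sum came within the allowance: 8.3 kcal/mol, 0.7 kcal/mol from its barrier at B3LYP-D3(BJ)/def2-TZVP; that allowance is the span's longer side: a step can lie beyond the nearer end of the span and within the allowance; taken as it is, the barrier at B3LYP-D3(BJ)/def2-SVP misses that at B3LYP-D3(BJ)/def2-TZVP by 3.0 kcal/mol; this step is itself among the 133 steps counted.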